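I read the drawing before anything else. The allyl member is `C=CC[N:1]=[N+:8]=[N-:5].Brc1ccc([C:3]#[CH:9])cc1>>C=CC[n:1]1[n:8][n:5][cH:9][c:3]1-c1ccc(Br)cc1`. The azide `C=CC[N:1]=[N+:8]=[N-:5]` carries its allyl group on N1, and the alkyne `[CH:9]#[C:3]c1ccc(Br)cc1` carries a bromophenyl ring on C3 and a hydrogen on C9. The second member swaps one group: in `CS(=O)(=O)[N:1]=[N+:8]=[N-:5]` the methylsulfonyl group stands on N1. Nothing else in the drawing differs. N1-C3 forms and N5-C9 forms, so a ring of five atoms closes. The changed group sits directly on an atom that gains a bond.

What should that group do? From the structures alone, one would expect the sulfonyl group to lower the empty orbital of the azide. The forecaster reasoned that donation from the aryl alkyne into that orbital should then be stronger. The forecaster judged that bending the azide toward the transition structure would be cheaper with the sulfonyl group. The forecaster concluded that the methylsulfonyl member would have the lower barrier by some margin.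

The setting, unless another is named: electronic energy, ωB97M-V/def2-TZVP//B3LYP-D3(BJ)/def2-SVP, the gas phase, with a barrier measured from the separated molecules. The blind forecast that the methylsulfonyl member would have the lower barrier does not hold: the barrier in electronic energy above the separated molecules at ωB97M-V/def2-TZVP//B3LYP-D3(BJ)/def2-SVP in the gas phase for the allyl member, 18.2 kcal/mol, is lower than that for the methylsulfonyl member, 20.3 kcal/mol. On the size of the gap, the blind forecast of 3.0 kcal/mol for the gap by which the methylsulfonyl member would lie below the other, both barriers taken in electronic energy above the separated molecules at ωB97M-V/def2-TZVP//B3LYP-D3(BJ)/def2-SVP in the gas phase, came out 5.1 kcal/mol too large. In the calculation, the barrier in electronic energy above the separated molecules at ωB97M-V/def2-TZVP//B3LYP-D3(BJ)/def2-SVP in the gas phase of the allyl member lies 2.1 kcal/mol below that of the methylsulfonyl member.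

Now I look at each transition state. I start at the changed atom and its bond, N1-C3, then go on to N5-C9. By bond order is meant the Wiberg bond order in the IAO basis, by charge the IAO charge, at B3LYP-D3(BJ)/def2-SVP.

How far have the forming bonds come? The mean share of their change in bond order that the two forming bonds have made at the transition state of the methylsulfonyl member, 23%, and that at the transition state of the allyl member, 22%, are about the same. The transition state is early in both members. In the allyl member, N5-C9 and N1-C3 are about equally far along at the transition state of the allyl member. How evenly do the bonds change in each member? The synchronicity at the transition state of the methylsulfonyl member, 0.77, is smaller than that at the transition state of the allyl member, 0.91.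

Charge next, at the atom that carries the group: the charge on N1 at the transition state of the methylsulfonyl member, -0.48 e, is more negative than that at the transition state of the allyl member, -0.21 e. Its partner in the forming bond is C3, and the charge on C3 at the transition state of the allyl member, -0.02 e, is more negative than that at the transition state of the methylsulfonyl member, 0.02 e.

Where does each step end? The reaction energy in electronic energy between the separate, relaxed molecules of the two sides at ωB97M-V/def2-TZVP//B3LYP-D3(BJ)/def2-SVP in the gas phase for the methylsulfonyl member, -63.4 kcal/mol, is higher than that for the allyl member, -74.8 kcal/mol. I also check a second pair of barriers: the barrier in electronic energy above the separated molecules at B3LYP-D3(BJ)/def2-SVP in the gas phase for the methylsulfonyl member, 12.3 kcal/mol, and that for the allyl member, 12.1 kcal/mol, are about the same.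

I turn to the other end of the azide, N5: the charge on N5 at the transition state of the methylsulfonyl member, -0.11 e, is more positive than that at the transition state of the allyl member, -0.16 e. Does the charge on N5 go along with the barrier in this pair?

In this pair the lower barrier in electronic energy above the separated molecules at ωB97M-V/def2-TZVP//B3LYP-D3(BJ)/def2-SVP in the gas phase goes with the more negative charge on N5 at the transition state.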